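Which bonds have to be made and broken in the step `Fc1ccccc1[C:2]1=[CH:1][CH2:10][CH:7]=[CH:9][CH2:3]1>>Fc1ccccc1-[c:2]1[cH:1][cH:10][cH:7][cH:9][cH:3]1.[H][H]`, and how high is its barrier?

As drawn, from left to right, this step is a loss of dihydrogen from a cyclohexa-1,4-diene to an arene.

The one bond to be made is H10-H3, and the two bonds to be broken are H10-C10 and C3-H3. The reactant `Fc1ccccc1[C:2]1=[CH:1][CH2:10][CH:7]=[CH:9][CH2:3]1` is a ring of six carbon atoms with a single substituent, an ortho-fluorophenyl group, on C2. The fluorine stands on the carbon next to the one bonded to C2, and no bond of that fluorinated ring is among those that change. The diene ring has its two double bonds at C1-C2 and C9-C7. C10 links C1 to C7, and C3 links C2 to C9. C10 and C3 are the two methylene carbons of the ring, so each bears two hydrogens: H10 is one of the pair on C10, and H3 is one of the pair on C3. C1, C7 and C9 each carry one hydrogen. C3 is directly bonded to the substituted carbon C2, whereas the neighbours of C10 are C1 and C7, both bearing hydrogen.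

What is new in the product `Fc1ccccc1-[c:2]1[cH:1][cH:10][cH:7][cH:9][cH:3]1` is a benzene ring in place of the diene ring. C10-C1, C10-C7, C2-C3 and C3-C9 gain double-bond character, and C1-C2 and C9-C7, drawn double in the reactant, are now bonds of that benzene ring. C10 and C3 each bear one hydrogen, and C2 still bears the fluorophenyl group. H10 and H3 leave as `[H][H]`.

Gas phase, electronic energies, barriers from the reactant at its lowest located minimum; the geometries come from B3LYP-D3(BJ)/def2-SVP.

At M06-2X/def2-TZVP this step's barrier is 50.1 kcal/mol, at ωB97M-V/def2-TZVP 49.6 kcal/mol: a move by -0.5 kcal/mol.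

Over 73 steps of the class, computed alike, that change has a median of -0.7 kcal/mol; its middle eight tenths run from -0.9 kcal/mol to -0.4 kcal/mol: this step lies inside that span.

For a next step of this class computed alike: add the class's median to the barrier at M06-2X/def2-TZVP and allow for 0.3 kcal/mol: in eight of ten or more of these steps the sum lay that near the barrier at ωB97M-V/def2-TZVP.

On this step itself 50.1 kcal/mol with the median added gives 49.4 kcal/mol, 0.2 kcal/mol from the 49.6 kcal/mol at ωB97M-V/def2-TZVP: within that allowance; with nothing added the two barriers lie 0.5 kcal/mol apart; this step is one of the 73 steps counted.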